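Start with the two ring compounds as drawn: `CO[C:9]1=[CH:6][C@H:4](c2ccccc2)[S:3](=O)(=O)[CH2:2]1` and `CC(=O)[C:9]1=[CH:6][C@H:4](c2ccccc2)[S:3](=O)(=O)[CH2:2]1`. Each compound is a five-membered ring holding one sulfur and four carbons. Going round the ring, S3 carries two oxygens, C4 carries a phenyl group and a hydrogen, C6 is joined to C9 by a double bond, and C2 is a plain methylene between C9 and S3.

The step takes the sulfur out of the ring. C4-S3 breaks and C2-S3 breaks, and sulfur dioxide leaves. C6-C9 drops to a single bond, while C4-C6 and C9-C2 each rise to a double bond. What stays behind is a diene, `C=C(/C=C/c1ccccc1)OC` from the one member and `C=C(/C=C/c1ccccc1)C(C)=O` from the other.

The one change between the two sits on C9: a methoxy group in one member, an acetyl group in the other. C9 loses no neighbour in the step, but its bonds to C6 and C2 both change order, and it stands directly beside C2, which loses its bond to S3. The phenyl group on C4 sits at the far side of the double bond.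

What does swapping methoxy for acetyl do to the barrier? At the transition state, how far has each carbon-sulfur bond come in each member, and what charge sits on C2, the carbon beside the group?

For the energies, energies are given in electronic energy at ωB97M-V/def2-TZVP//B3LYP-D3(BJ)/def2-SVP in the gas phase, unless something else is named, and a barrier is counted from the reactant at its lowest located minimum. From the methoxy member to the acetyl member the barrier in electronic energy above the reactant at its lowest located minimum at ωB97M-V/def2-TZVP//B3LYP-D3(BJ)/def2-SVP in the gas phase goes down by 1.9 kcal/mol, from 29.9 kcal/mol to 28.0 kcal/mol. Side by side again, the barrier in electronic energy above the reactant at its lowest located minimum at B3LYP-D3(BJ)/def2-SVP in the gas phase for the acetyl member, 14.1 kcal/mol, is lower than that for the methoxy member, 17.0 kcal/mol.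

Now the transition states, one member at a time. Charges are IAO charges and bond orders are Wiberg bond orders in the IAO basis, at B3LYP-D3(BJ)/def2-SVP. The group stands next to C2, and the bond to ask about is C2-S3, set against C4-S3 at the carbon with the phenyl group. With the methoxy group on C9, on average the two breaking bonds stand at 45% of their change in bond order at the transition state of the methoxy member, and C4-S3 is further along than C2-S3 at the transition state of the methoxy member. With the acetyl group on C9, on average the two breaking bonds stand at 50% of their change in bond order at the transition state of the acetyl member, and at the transition state of the acetyl member, C2-S3 is less advanced than C4-S3.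

Where on the path do the two saddle points stand? The transition state is central in both members. Of the remaining readings at the saddle point, the two members are about the same in the charge on C4, the charge on S3 and the synchronicity, all at the transition state.

Where does the step end, once sulfur dioxide has gone and the diene is left? The reaction energy in electronic energy between the separate, relaxed molecules of the two sides at ωB97M-V/def2-TZVP//B3LYP-D3(BJ)/def2-SVP in the gas phase for the methoxy member, 14.2 kcal/mol, is lower than that for the acetyl member, 16.3 kcal/mol.

That leaves C2, the atom beside the changed group. In the calculation, the charge on C2 at the transition state of the acetyl member, -0.37 e, is more positive than that at the transition state of the methoxy member, -0.43 e.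

Does the charge on C2 at the transition state go along with the barrier in this pair?

In this pair the lower barrier in electronic energy above the reactant at its lowest located minimum at ωB97M-V/def2-TZVP//B3LYP-D3(BJ)/def2-SVP in the gas phase goes with the less negative charge on C2 at the transition state.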